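Start with the two partners as drawn. `[CH2:1]=[O+:9][O-:5]` is a three-atom chain: a methylene carbon, C1, double-bonded to a central oxygen, O9, with a formal plus charge, and a terminal oxygen, O5, with a formal minus charge. `[CH2:2]=[CH:3]c1cccc(Cl)c1` is a vinyl group on a benzene ring, with a chlorine in the meta position. C3 is the vinyl carbon that bears the ring, and C2 is the bare methylene end. The chain has two ends and the vinyl group has two ends, so there are two ways to join them.

One way is drawn here: `[CH2:1]=[O+:9][O-:5].Clc1cccc([CH:3]=[CH2:2])c1>>Clc1cccc([C@@H:3]2[O:5][O:9][CH2:1][CH2:2]2)c1`. A new bond forms between C1 and C2, another forms between O5 and C3, and a five-membered ring closes with the two oxygens next to each other and the aryl group on a carbon bonded to oxygen. The other way swaps the ends of the vinyl group: C1 bonds to C3 and O5 bonds to C2, giving `Clc1cccc([CH:3]2[CH2:1][O:9][O:5][CH2:2]2)c1`, where the aryl-bearing carbon is bonded to two methylene carbons. In both products C1-O9 drops to a single bond, and the vinyl double bond drops to a single bond. Each way can run by an endo or by an exo approach, which makes four paths: endo and exo with the substituted carbon at oxygen, and endo and exo with the substituted carbon at carbon.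

The forecaster reasoned that C1 would be the electron-seeking end of the dipole and that C2 would be the electron-giving end of the alkene. It reasoned that pairing these two would leave O5 to close onto C3, where the ring should help with any charge. The forecaster argued that the swapped way would put a nucleophilic oxygen on a nucleophilic carbon, so both of its paths should lie above the other two. The forecaster thought that contact between the aryl ring and the dipole would outweigh the cost of the endo approach. It expected that endo would lie below exo within each way.

For the calculation, energies are given in electronic energy at ωB97M-V/def2-TZVP//B3LYP-D3(BJ)/def2-SVP in the gas phase, unless something else is named, and a barrier is counted from the separated molecules. The blind forecast that the barriers would rise in the order the endo substituted carbon at oxygen path, the exo substituted carbon at oxygen path, the endo substituted carbon at carbon path and the exo substituted carbon at carbon path stays open: the calculation does not settle it: in rising order of the barrier in electronic energy above the separated molecules at ωB97M-V/def2-TZVP//B3LYP-D3(BJ)/def2-SVP in the gas phase: the exo substituted carbon at oxygen path, -4.9 kcal/mol, and the endo substituted carbon at carbon path, -4.2 kcal/mol, and the endo substituted carbon at oxygen path, -3.9 kcal/mol, and the exo substituted carbon at carbon path, -3.9 kcal/mol, about the same.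

What do the four transition states look like? The bond orders are of Wiberg's kind, in the IAO basis, at B3LYP-D3(BJ)/def2-SVP. Start with how far the new bonds have come: the transition state is early in all four paths. On the first path drawn, C1-C2 has made 18% of its change in bond order at the transition state of the endo substituted carbon at oxygen path, and O5-C3 has made 12% of its change in bond order. Its exo partner comes next: C1-C2 has made 18% of its change in bond order at the transition state of the exo substituted carbon at oxygen path, and O5-C3 has made 12% of its change in bond order.

With the ends swapped, the bonds to watch are C1-C3 and O5-C2. C1-C3 has made 19% of its change in bond order at the transition state of the endo substituted carbon at carbon path, and O5-C2 has made 20% of its change in bond order. O5-C2 and C1-C3 are about equally far along at the transition state of the endo substituted carbon at carbon path. The exo approach gives its own pair of figures: C1-C3 has made 20% of its change in bond order at the transition state of the exo substituted carbon at carbon path, and O5-C2 has made 22% of its change in bond order. At the transition state of the exo substituted carbon at carbon path, O5-C2 and C1-C3 are about equally far along.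

Now for the barriers, pair by pair. The barrier in electronic energy above the separated molecules at ωB97M-V/def2-TZVP//B3LYP-D3(BJ)/def2-SVP in the gas phase of the endo substituted carbon at carbon path and that of the exo substituted carbon at oxygen path lie 0.7 kcal/mol apart, which counts as about the same. The exo substituted carbon at oxygen path and the endo substituted carbon at carbon path lie too close to name a winner. The barrier in electronic energy above the separated molecules at ωB97M-V/def2-TZVP//B3LYP-D3(BJ)/def2-SVP in the gas phase of the exo substituted carbon at carbon path and that of the exo substituted carbon at oxygen path lie 1.0 kcal/mol apart, which counts as about the same. Across all four, the calculation shows a range of 1.0 kcal/mol between the lowest and the highest value of the barrier in electronic energy above the separated molecules at ωB97M-V/def2-TZVP//B3LYP-D3(BJ)/def2-SVP in the gas phase in the series.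

The geometries carry energies of their own as well. The first path shows a barrier on the endo substituted carbon at oxygen path of -6.7 kcal/mol in electronic energy above the separated molecules at B3LYP-D3(BJ)/def2-SVP in the gas phase. Its exo partner shows a barrier on the exo substituted carbon at oxygen path of -7.5 kcal/mol in electronic energy above the separated molecules at B3LYP-D3(BJ)/def2-SVP in the gas phase. The endo approach with the ends swapped shows a barrier on the endo substituted carbon at carbon path of -7.1 kcal/mol in electronic energy above the separated molecules at B3LYP-D3(BJ)/def2-SVP in the gas phase. The exo approach with the ends swapped shows a barrier on the exo substituted carbon at carbon path of -6.9 kcal/mol in electronic energy above the separated molecules at B3LYP-D3(BJ)/def2-SVP in the gas phase.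

How evenly do the two new bonds grow on each path? In rising order of the synchronicity at the transition state: the endo substituted carbon at oxygen path, 0.80, and the exo substituted carbon at oxygen path, 0.80, about the same; the exo substituted carbon at carbon path, 0.94, and the endo substituted carbon at carbon path, 0.97, about the same.

That leaves the two ring products. In rising order of the reaction energy in electronic energy between the separate, relaxed molecules of the two sides at ωB97M-V/def2-TZVP//B3LYP-D3(BJ)/def2-SVP in the gas phase: the endo substituted carbon at oxygen path, -70.2 kcal/mol, and the exo substituted carbon at oxygen path, -70.2 kcal/mol, about the same; the endo substituted carbon at carbon path, -69.0 kcal/mol, and the exo substituted carbon at carbon path, -69.0 kcal/mol, about the same.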